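In `N#CCC/[C:4]([CH2:5]CC#N)=[O+:6]/[O-:1]>>N#CCC/[C:4](=[CH:5]\CC#N)[O:6][OH:1]`, the bond to be made is H5-O1 and the bond to be broken is H5-C5. As drawn, from left to right, this step is a 1,4-shift of a hydrogen from the syn alkyl group of a carbonyl oxide to its end oxygen. The reactant `N#CCC[C:4]([CH2:5]CC#N)=[O+:6][O-:1]` is the carbonyl oxide: C4 is double-bonded to O6, O6 carries a formal positive charge, and O1, bonded to O6, carries a formal negative charge. Each of the two alkyl groups on C4 is a chain of two methylene carbons ending in a cyano group. C5 is the methylene carbon of one chain that is bonded directly to C4, and H5 is one of its two hydrogens. In the same step, C5-C4 rises to a double bond and C4-O6 drops to a single bond. The product `N#CC/[CH:5]=[C:4](\CCC#N)[O:6][OH:1]` is a hydroperoxide with no formal charges: O1 now bears the former H5, and C5, now an alkene carbon, bears one hydrogen and a methylene carbon with its cyano group. Both barriers count from the reactant at its lowest located minimum, at B3LYP-D3(BJ)/def2-SVP, with geometries and harmonic frequencies of that level, as an ideal gas at 298.15 K and 1 atm; in this class one molecule passes through the saddle point. A Gibbs free energy of activation adds to the electronic barrier the changes in zero-point energy, thermal enthalpy and, times minus the temperature, entropy. This step's barrier goes from 16.0 kcal/mol in electronic energy to 13.9 kcal/mol in free energy: by -2.1 kcal/mol. Over 52 counted steps of the class: a median correction of -2.5 kcal/mol, -3.5 kcal/mol to -2.1 kcal/mol for four in five; this step's correction lies at the upper end of that range. The rule to carry over: electronic barrier less 2.5 kcal/mol gives the barrier in free energy, within 1.0 kcal/mol for at least four in five counted steps. On this step the rule predicts 13.5 kcal/mol, the calculation finds 13.9 kcal/mol, 0.4 kcal/mol away, inside the margin.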